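`C[C:9]1=[CH:6][C:8](C)(C)[S:2][CH:5]=[CH:1]1`

Let me read the drawing first. C8 carries two methyl groups and is bonded to S2 and to C6. C9 carries one methyl group. C6, C1 and C5 each carry one hydrogen. The ring has six atoms, and sulfur is the one atom in it that is not carbon. C6-C9 is drawn double. C1-C5 is drawn double too. Written out, the step is `C[C:9]1=[CH:6][C:8](C)(C)[S:2][CH:5]=[CH:1]1>>C/[C:9]([CH:6]=[C:8](C)C)=[CH:1]/[CH:5]=[S:2]`.

Now the bookkeeping, one bond at a time. S2-C8 breaks. S2-C5 rises to a double bond. C8-C6 rises to a double bond. C9-C1 rises to a double bond. C6-C9 drops to a single bond. C1-C5 drops to a single bond. The step drawn here, read from left to right, is a six-electron ring opening of a 2H-thiopyran, in which the bond from sulfur to the saturated ring carbon breaks, to an open-chain thiocarbonyl compound with a cis middle double bond.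

Next comes what the forecaster thought from the structures alone. The forecaster reasoned that nothing in the structures suggested an intermediate. The path should therefore run in a single stage through one transition state. The forecaster argued that the tertiary C8 would stabilize the partial positive and radical-like character developing as the sulfur-carbon bond stretches. That should lower the barrier. The forecaster expected the weak thiocarbonyl pi bond to make the opening clearly endothermic. An endothermic opening should place the transition state late. The sulfur-carbon distance should already be long there. The new double bonds should be largely formed. The forecaster judged the barrier by balancing the tertiary centre against the cost of making the thiocarbonyl compound.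

I fix the conventions now. What follows is electronic energy at B3LYP-D3(BJ)/def2-SVP in the gas phase wherever nothing else is named, with each barrier counted from the minimum at the reactant end of the path. Charges are IAO charges and bond orders are Wiberg bond orders in the IAO basis.

The bond to watch is S2-C8. 50% into the stretch of the path in which the bonds change, the electronic energy at B3LYP-D3(BJ)/def2-SVP in the gas phase stands at 21.6 kcal/mol above the minimum at the reactant end of the path; S2-C8 is 2.47 Å long (bond order 0.47).

Where does the transition state lie? The transition state lies at 65% of the stretch of the path in which the bonds change. The blind forecast that the transition state would be late holds: judged by how far the bond change has come at the transition state, 72% (under 40% early, over 60% late), the transition state is late; the per cent of the stretch says where it lies on the way, which is another measure. As for the shape of the path, the blind forecast that the path would run in one stage holds: along the path the bonds change in one stage.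

How high is the climb? The calculation gives a barrier of 30.6 kcal/mol in electronic energy above the minimum at the reactant end of the path at ωB97M-V/def2-TZVP//B3LYP-D3(BJ)/def2-SVP in the gas phase. The path itself has a barrier of 22.6 kcal/mol in electronic energy above the minimum at the reactant end of the path at B3LYP-D3(BJ)/def2-SVP in the gas phase. The blind forecast of 30.0 kcal/mol for the barrier in electronic energy above the minimum at the reactant end of the path at B3LYP-D3(BJ)/def2-SVP in the gas phase was 7.4 kcal/mol too high.

I go back to S2-C8 once more. 100% into the stretch of the path in which the bonds change, the electronic energy at B3LYP-D3(BJ)/def2-SVP in the gas phase stands at 20.3 kcal/mol above the minimum at the reactant end of the path; S2-C8 is 2.92 Å long (bond order 0.08).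

At 100% of that stretch the path is not yet at its end: the energy there lies 3.1 kcal/mol above the minimum at the product end of the path. The calculation finds a reaction energy in electronic energy between the minima at the two ends of the path at B3LYP-D3(BJ)/def2-SVP in the gas phase that comes to 17.2 kcal/mol.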